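Notes to self on the cycloaddition of `Cl/[CH:4]=[CH:2]\[CH:7]=[CH2:3]` with `O=C1C=CC(=O)[CH:5]=[C:1]1F`, giving `O=C1C=CC(=O)[C@@H:5]2[C@H:4](Cl)[CH:2]=[CH:7][CH2:3][C@:1]12F`.

Start with who carries what. In the diene, chlorine sits on C4, one terminus; the other terminus, C3, is a plain methylene end. C2 and C7 are the two inner carbons. In the quinone, fluorine sits on C1, and C5 next to it bears a hydrogen. Each of C1 and C5 is attached to a carbonyl carbon of the six-membered ring. The other ring alkene of the quinone has no halogen and takes no part.

Reading reactants against product: C3-C1 forms and C4-C5 forms, so the methylene end goes to the fluorine-bearing carbon and the chlorine-bearing carbon goes to C5. C3-C7 drops to a single bond, C2-C4 drops to a single bond, and C1-C5 drops to a single bond. C7-C2 rises to a double bond. At the saddle point the reacting atoms form a ring of six atoms, and the approach is exo.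

Convention for everything below: the level is B3LYP-D3(BJ)/def2-SVP in the gas phase and the energies are given in electronic energy, unless something else is named; a barrier is counted from the separated molecules. The saddle point and the minima on both sides were optimised at that level only; every other level is a single point on those structures.

Open questions for later: how does the barrier of this step respond when the level is exchanged? Which way does each exchange go, and by how much?

Shifts, taking the levels by name. Without the dispersion term, in electronic energy in the gas phase, the change from B3LYP-D3(BJ)/def2-SVP to B3LYP/def2-SVP//B3LYP-D3(BJ)/def2-SVP raises the barrier, counted from the separated molecules, by 13.0 kcal/mol. With the other small basis set, in electronic energy in the gas phase, the change from B3LYP-D3(BJ)/def2-SVP to B3LYP-D3(BJ)/6-31G(d)//B3LYP-D3(BJ)/def2-SVP raises the barrier, counted from the separated molecules, by 1.1 kcal/mol. For the next level, in electronic energy in the gas phase, the change from B3LYP-D3(BJ)/def2-SVP to M06-2X/6-31G(d)//B3LYP-D3(BJ)/def2-SVP raises the barrier, counted from the separated molecules, by 3.8 kcal/mol. For the remaining one, in electronic energy in the gas phase, the change from B3LYP-D3(BJ)/def2-SVP to ωB97M-V/def2-TZVP//B3LYP-D3(BJ)/def2-SVP raises the barrier, counted from the separated molecules, by 6.9 kcal/mol.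

Now the barriers themselves, same order: keeping the structures of the saddle point and of the minima on both sides as B3LYP-D3(BJ)/def2-SVP gave them, the barrier in electronic energy above the separated molecules in the gas phase is 17.5 kcal/mol at B3LYP-D3(BJ)/def2-SVP, 30.5 kcal/mol at B3LYP/def2-SVP, 18.6 kcal/mol at B3LYP-D3(BJ)/6-31G(d), 21.3 kcal/mol at M06-2X/6-31G(d) and 24.4 kcal/mol at ωB97M-V/def2-TZVP.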